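The bonds that have to break in `COC(=O)[C:5]1=[C:7](OC(C)=O)[C@H:2]2O[C@@H:9]1[CH:1]=[CH:8]2>>COC(=O)[c:5]1[c:7](OC(C)=O)[cH:2]o[cH:9]1.[CH:8]#[CH:1]` are C2-C8 and C9-C1. The step drawn here, read from left to right, is a retro-Diels-Alder loss of an alkyne from a 7-oxanorbornadiene to a furan. The reactant `COC(=O)[C:5]1=[C:7](OC(C)=O)[C@@H:2]2[CH:8]=[CH:1][C@H:9]1O2` is bicyclic, with two bridgehead carbons, C2 and C9, each bearing one hydrogen. Three bridges join these bridgeheads. One bridge is a single oxygen atom, bonded to both C2 and C9. Another runs through C7 and C5, which share a double bond, with C7 attached to C2 and C5 attached to C9. The third runs through C8 and C1, which also share a double bond, with C8 attached to C2 and C1 attached to C9. The oxygen bridge closes a five-membered ring with each carbon bridge, and the two carbon bridges close a six-membered carbocycle of C2, C7, C5, C9, C1 and C8. This carbocycle holds both bonds that break. C5 carries a methyl ester group, attached through its carbonyl carbon, and C7 carries an acetoxy group, attached through its oxygen. C1 and C8 each carry one hydrogen and no other substituent. The two bridgeheads therefore differ in their neighbours: C2 is bonded to the acetoxy-bearing C7, and C9 to the ester-bearing C5. In the same step, C1-C8 rises to a triple bond, C2-C7 and C5-C9 each rise to a double bond, and C7-C5 drops to a single bond. The new ring is the five-membered furan `COC(=O)[c:5]1[cH:9]o[cH:2][c:7]1OC(C)=O`, in which the former bridging oxygen stands between C2 and C9, each still bearing its hydrogen, while the ester and acetoxy groups occupy the neighbouring ring carbons C5 and C7. The departing fragment is ethyne, `[CH:8]#[CH:1]`, with one hydrogen on each of C1 and C8. Both barriers count from the reactant at its lowest located minimum, at B3LYP-D3(BJ)/def2-SVP, with geometries and harmonic frequencies of that level, as an ideal gas at 298.15 K and 1 atm; in this class one molecule passes through the saddle point. The Gibbs free energy of activation is the electronic barrier plus the changes in zero-point energy and thermal enthalpy, plus the entropy term, which is minus the temperature times the change in entropy. In electronic energy 38.5 kcal/mol, in free energy 34.5 kcal/mol: this reaction's correction comes to -4.0 kcal/mol. One molecule keeps its translation and nearly all its rotation: the entropy term alone comes to -1.3 kcal/mol. 196 reactions counted for the class: a median correction of -3.8 kcal/mol, four in five between -4.4 kcal/mol and -3.0 kcal/mol; here it lies inside that range. Taking 3.8 kcal/mol off the electronic barrier of each of these reactions gave the one in free energy to within 0.8 kcal/mol in at least four cases in five: the margin to keep. For this reaction the median correction gives 34.7 kcal/mol, the computed barrier 34.5 kcal/mol: a gap of 0.2 kcal/mol, inside the margin.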